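`C[C@@:2]1(c2cccc(Cl)c2)[CH:3]=[CH:9][O:6]1`

A methyl group and a meta-chlorophenyl group sit on C2, the saturated carbon of a four-membered ring, and the other two bonds of C2 run to the ring oxygen O6 and to the alkene carbon C3. Next to it, C3 and C9 each bear one hydrogen and no other substituent. The reaction as drawn is `C[C@@:2]1(c2cccc(Cl)c2)[CH:3]=[CH:9][O:6]1>>C/[C:2](c1cccc(Cl)c1)=[CH:3]/[CH:9]=[O:6]`. The step drawn here, read from left to right, is a four-electron ring opening of a 2H-oxete.

The reactant `C[C@@:2]1(c2cccc(Cl)c2)[CH:3]=[CH:9][O:6]1` has four atoms in its oxygen-containing ring: C2, C3, C9 and O6. C3 and C9 share the one double bond of that ring, and O6 joins the saturated carbon C2 to the alkene carbon C9. With four different substituents, C2 is a stereocentre as drawn. The chlorine stands on the aryl ring, meta to the carbon attached to C2, and no bond of the aryl group or the methyl group changes.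

One bond breaks and none forms as drawn: O6-C2 breaks, which opens the ring. O6-C9 rises to a double bond, C3-C2 rises to a double bond, and C9-C3 drops to a single bond.

The product `C/[C:2](=[CH:3]/[CH:9]=[O:6])c1cccc(Cl)c1` is an open-chain isomer of the reactant, and the aryl ring is its only ring. C9 is now an aldehyde carbon, bearing its hydrogen and the carbonyl oxygen O6. C2 is now an alkene carbon with its methyl and aryl groups, and the stereocentre is gone. As drawn, the methyl group stands trans to C9 across the new double bond.

Counted from the reactant at its lowest located minimum: electronic energies, gas phase, geometries from B3LYP-D3(BJ)/def2-SVP throughout. This step's barrier reads 29.3 kcal/mol at M06-2X/def2-TZVP and 26.5 kcal/mol at ωB97M-V/def2-TZVP, a move by -2.8 kcal/mol. Over 206 steps of the class, computed alike, that change has a median of -2.7 kcal/mol; its middle eight tenths run from -3.1 kcal/mol to -2.3 kcal/mol: this step lies inside that span. In eight of ten or more of these steps the class's median, added to the barrier at M06-2X/def2-TZVP, gave the barrier at ωB97M-V/def2-TZVP to within 0.4 kcal/mol: on a next step of the class computed alike allow for that much. On this step itself 29.3 kcal/mol with the median added gives 26.6 kcal/mol, 0.1 kcal/mol from the 26.5 kcal/mol at ωB97M-V/def2-TZVP: within that allowance.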